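Let us put on the board what the forecaster could see: the two drawn molecules, the ring they close, the list of bonds that change, and the method to be used. No number from the calculation lay before it. The reaction is `Cl[C:9]#[N+:4][O-:8].CC(=O)/[CH:2]=[CH:7]/N(C)C>>CC(=O)[C@H:2]1[C:9](Cl)=[N:4][O:8][C@@H:7]1N(C)C`, and partner A is `[O-:8][N+:4]#[C:9]Cl`, which bears N4, O8 and C9, and partner B is `CC(=O)/[CH:2]=[CH:7]/N(C)C`, which bears C2 and C7. In partner A the chlorine stands on C9, and N4 lies between C9 and O8. In partner B the acetyl group stands on C2 and the dimethylamino group on C7. C9-C2 forms and O8-C7 forms, so the product holds a ring of five atoms.

Now the forecast. The forecaster reasoned that the amino and acetyl groups polarise the double bond of the alkene. It reasoned that the carbon end of the three-atom partner is the electrophilic end, sharpened by chlorine, and that the oxygen end is the nucleophilic one. From such a pairing the forecaster expected one transition state with two unequal new bonds. It thought that charge would flow from the alkene toward the three-atom partner and would gather the bonding at the carbon end. The carbon-carbon contact should therefore be the tighter one, and the oxygen-carbon contact was expected to be the longer. On the climb, the forecaster assumed an ordinary enthalpic cost for this kind of ring closure, and it expected a further charge in free energy for bringing two molecules together. It thought that the conjugation between acetyl and amino groups would deactivate the alkene somewhat, and that this would add to the barrier. With the ring still unclosed in its mental image, the forecaster judged that the transition state would be early.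

We turn to the optimised saddle point, where the reacting atoms form a ring of five atoms and the acetyl carbonyl group is s-cis to the reacting C2-C7 double bond. We take the carbon-carbon contact to begin with, and the geometry has C9-C2 at 2.26 Å at the transition state. For this distance, the forecast of 2.15 Å for C9-C2 is 0.11 Å shorter than the calculated value and counts as a hit. The other contact runs from oxygen to the carbon that bears the amino group, and the structure places O8-C7 at 2.66 Å. The forecast of 2.55 Å for O8-C7 is 0.11 Å shorter than the calculated value and counts as a hit. For scale, the ring at the far end of the path shows C9-C2 at 1.51 Å at the product end of the path and O8-C7 at 1.49 Å.

How far have these bonds come in terms of electrons? A convention is needed here: charges are IAO charges and bond orders are Wiberg bond orders in the IAO basis, at B3LYP-D3(BJ)/def2-SVP. By that count, C9-C2 has covered 26% of the way to its product bond order at the transition state, and O8-C7 has covered 12% of the way to its product bond order. We also note that on average the two forming bonds stand at 19% of their change in bond order. As to where the saddle point lies on the path, the blind forecast that the transition state would be early holds: the transition state is early.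

Only now do we ask about energies, and again the convention goes on the board: the level is ωB97M-V/def2-TZVP//B3LYP-D3(BJ)/def2-SVP in the gas phase and the energies are given in free energy (harmonic, 1 M), unless something else is named; a barrier is counted from the separated molecules. What does it cost to bend each molecule into shape? In the calculation, the electronic distortion energy of partner B at B3LYP-D3(BJ)/def2-SVP in the gas phase, 2.9 kcal/mol, is smaller than that of partner A, 13.3 kcal/mol. Against that cost stands an electronic interaction energy of -15.8 kcal/mol between the two distorted partners at the transition state at B3LYP-D3(BJ)/def2-SVP in the gas phase. The product side lies at a reaction energy in free energy (harmonic, 1 M) between the separate, relaxed molecules of the two sides at ωB97M-V/def2-TZVP//B3LYP-D3(BJ)/def2-SVP in the gas phase that comes to -36.0 kcal/mol. How high is the climb itself? The computed path passes over a 19.0 kcal/mol barrier in free energy (harmonic, 1 M) above the separated molecules at ωB97M-V/def2-TZVP//B3LYP-D3(BJ)/def2-SVP in the gas phase. Regarding that height, the blind forecast of 22.0 kcal/mol for the barrier in free energy (harmonic, 1 M) above the separated molecules at ωB97M-V/def2-TZVP//B3LYP-D3(BJ)/def2-SVP in the gas phase lies 3.0 kcal/mol over the calculated value.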